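`Fc1cc(F)cc([C:2]2=[CH:3][C@@H:7]3O[C@H:6]2[CH:9]=[CH:4]3)c1`

Let me fix what stays the same in both reactions. Both start from one bicycle. An oxygen bridges C6 and C7. C2 and C3 share one double bond, C4 and C9 the other. C3 carries a hydrogen in both. In both reactions C7-C3 breaks and C6-C2 breaks. The bridging oxygen stays with C6 and C7 and leaves in a furan. C2 and C3 stay behind as an alkyne. The first reaction is `Fc1cc(F)cc([C:2]2=[CH:3][C@@H:7]3O[C@H:6]2[CH:9]=[CH:4]3)c1>>Fc1cc(F)cc([C:2]#[CH:3])c1.o1[cH:7][cH:4][cH:9][cH:6]1`, the second `CC(C)O[C:2]1=[CH:3][C@H:7]2O[C@@H:6]1[CH:9]=[CH:4]2>>CC(C)O[C:2]#[CH:3].o1[cH:7][cH:4][cH:9][cH:6]1`.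

One thing differs: the group on C2. In `Fc1cc(F)cc([C:2]2=[CH:3][C@H:7]3[CH:4]=[CH:9][C@@H:6]2O3)c1` it is 3,5-difluorophenyl. In `CC(C)O[C:2]1=[CH:3][C@@H:7]2[CH:4]=[CH:9][C@H:6]1O2` it is isopropoxy. The group stands directly on C2, and C6-C2 breaks. So the change sits on an atom that gives up a bond, and C3 is its neighbour.

I have three questions. How high is each barrier? How long is C6-C2 at each transition state? What happens at C7-C3, the other breaking bond?

Energies need a convention, and I fix it now: energies are given in electronic energy at ωB97M-V/def2-TZVP//B3LYP-D3(BJ)/def2-SVP in the gas phase, unless something else is named, and a barrier is counted from the reactant at its lowest located minimum. In the calculation, going from the 3,5-difluorophenyl member to the isopropoxy member raises the barrier in electronic energy above the reactant at its lowest located minimum at ωB97M-V/def2-TZVP//B3LYP-D3(BJ)/def2-SVP in the gas phase by 7.1 kcal/mol, from 41.5 kcal/mol to 48.6 kcal/mol.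

Now the transition states, with one convention for the bonds: by bond order is meant the Wiberg bond order in the IAO basis, at B3LYP-D3(BJ)/def2-SVP. I begin with C6-C2, the bond at the carbon that carries the group. C6-C2 at the transition state of the 3,5-difluorophenyl member, 2.39 Å, is longer than that bond at the transition state of the isopropoxy member, 2.09 Å. Then I go to the other end of the molecule. C7-C3 at the transition state of the isopropoxy member, 2.24 Å, is longer than that bond at the transition state of the 3,5-difluorophenyl member, 1.93 Å.

I look inside each member next. For the 3,5-difluorophenyl member, C6-C2 at the transition state of the 3,5-difluorophenyl member, 2.39 Å, is longer than C7-C3, 1.93 Å, and at the transition state of the 3,5-difluorophenyl member, C6-C2 is further along than C7-C3. I turn to the isopropoxy member. C6-C2 at the transition state of the isopropoxy member, 2.09 Å, is shorter than C7-C3, 2.24 Å.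

How evenly do the two bonds change? The synchronicity at the transition state of the 3,5-difluorophenyl member, 0.80, is smaller than that at the transition state of the isopropoxy member, 0.96. How far have they come on average? The mean share of their change in bond order that the two breaking bonds have made at the transition state of the 3,5-difluorophenyl member, 59%, and that at the transition state of the isopropoxy member, 61%, are about the same. Where does each saddle point sit on the way to the products? The transition state of the 3,5-difluorophenyl member is central, and the transition state of the isopropoxy member is late.

Where does the step end? As computed, the reaction energy in electronic energy between the separate, relaxed molecules of the two sides at ωB97M-V/def2-TZVP//B3LYP-D3(BJ)/def2-SVP in the gas phase for the 3,5-difluorophenyl member, 14.9 kcal/mol, is lower than that for the isopropoxy member, 22.0 kcal/mol.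

Does the barrier go along with the C6-C2 distance here?

In this pair the lower barrier in electronic energy above the reactant at its lowest located minimum at ωB97M-V/def2-TZVP//B3LYP-D3(BJ)/def2-SVP in the gas phase goes with the longer C6-C2 distance at the transition state.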